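The step runs `[Au+:1]<-1(<-[C:4]2N(C)C(C)=C(C)N2C)<-[C:3](#[C:5]1C)c1cc([C@@]2(CCNC2=O)CCCCCC)ccc1[NH2:2]>>[Au:1](<-[C:4]1N(C(C)=C(C)N1C)C)[C:3]1c2c(ccc([C@@]3(CCCCCC)C(=O)NCC3)c2)[NH2+:2][C:5]=1C`. At the far end of the start, a lactam ring and a hexyl chain share a quaternary carbon, which is bonded to a benzene ring. That ring bears the amino group N2 and, on the neighbouring ring carbon, the alkyne C3-C5, whose C5 carries a methyl group. The alkyne leads to the metal, with C3 and C5 together holding Au1. An arrow in the drawing marks a ligand atom that lends electrons to the metal, and neighbouring carbons with arrows are held side-on as one unit. At the start Au1 holds a tetramethyl imidazolylidene carbene. The neural network potential OrbMol v2 gave both energies and geometries. The system holds one positive charge overall, and no counterion was included. What happens here is the closure of a five-membered ring by a neighbouring heteroatom on a gold-bound alkyne. As drawn, C5-N2 forms, and Au1-C5 breaks.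

The forecaster had the structures, the type of step, the method and a remark on the start, and no number. The forecaster took the carbene for a strong, compact donor that kept the metal linear and left the cation a somewhat weaker alkyne activator than a phosphine-bound one, yet still able to polarise the side-on alkyne. It reasoned that attack at C5 placed the metal on C3, beside the aryl ring, with a strong metal-vinyl bond in prospect. The ring under closure held the alkyne inside it, so N2 had to reach across a nearly linear unit while the alkyne bent substantially, and the forecaster traced the barrier to that strain together with the lost conjugation of the nitrogen lone pair with the ring. It judged N2 a fairly good nucleophile and the remote lactam and hexyl-bearing centre spectators, and it expected a moderate barrier. The forecaster reasoned that, with nothing present to remove a proton, the product kept its hydrogens on a charged nitrogen, poorly stabilised in the gas phase and short of indole aromaticity, yet it judged the step modestly downhill, as a carbon-nitrogen sigma bond and a strong vinyl-metal bond replaced the alkyne pi bond and side-on hold. The saddle seemed slightly early to middling, with the metal slipped toward C3 and the bond from Au1 to C5 stretched.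

OrbMol v2 was fitted to ωB97M-V/def2-TZVPD; a small network taught at that level on similar steps corrected the electronic energies. The electronic energies hold no zero-point energy. Values are gas-phase electronic energy, counted from the starting form. The step passes over a saddle point 16.1 kcal/mol above the start. A single initial conformer underlies the barrier. The guess for the barrier, 14.0 kcal/mol, came out 2.1 kcal/mol too low. The end lies 3.7 kcal/mol below the start. The same saddle point gives a return barrier of 19.8 kcal/mol. For the end minus the start the guess came to -7.0 kcal/mol, 3.3 kcal/mol too low. C5-N2 runs from 2.30 Å at the saddle point to 1.52 Å in the product form. The guess for C5-N2 in the transition structure, 2.00 Å, turned out 0.30 Å too short. In the reactant form Au1-C5 is 2.23 Å, at the saddle point 2.79 Å, in the product form 3.10 Å. On Au1-C5 at the saddle the forecaster said 2.65 Å, which is 0.14 Å too short. Au1-C3 comes to 2.09 Å at the saddle, against 2.27 Å in the reactant form and 2.05 Å in the product form. C3-C5 is 1.23 Å in the reactant form, 1.26 Å in the transition state and 1.33 Å in the product form. The angle Au1-C3-C5 reads 110° at the saddle, against 72° in the reactant form and 132° in the product form. At the saddle point the angle C4-Au1-C3 is 173°, in the product form 174°. Au1-C4 passes from 2.03 Å through 2.04 Å at the saddle point to 2.05 Å.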